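`Br[C:6]([CH:7]=[CH2:8])=[CH2:3].C[CH:9]=[O:1]`

Two bonds form, C3-C9 and C8-O1. C9-O1 drops to a single bond, C3-C6 drops to a single bond, C7-C8 drops to a single bond, and C6-C7 rises to a double bond. The diene `[CH2:8]=[CH:7][C:6](=[CH2:3])Br` brings C3 and C8 as its two ends, the aldehyde brings C9 and O1, so a ring of six atoms closes, with the bromine still on C6. The aldehyde comes in two versions, `C[CH:9]=[O:1]` for the methyl member and `[O:1]=[CH:9]C(F)(F)F` for the trifluoromethyl member. The group that varies sits directly on C9, one of the atoms that gains a new bond.

Two things have to be known before anything can be said about that group. Does the barrier move at all? And do the two new bonds respond to the change in the same way?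

The barrier comes first, and an energy means nothing until its terms are fixed. What follows is electronic energy at ωB97M-V/def2-TZVP on geometries from B3LYP-D3(BJ)/def2-SVP in the gas phase wherever nothing else is named, with each barrier counted from the separated molecules. How high is the barrier for each member? In the calculation, from the methyl member to the trifluoromethyl member the barrier in electronic energy above the separated molecules at ωB97M-V/def2-TZVP//B3LYP-D3(BJ)/def2-SVP in the gas phase goes down by 8.2 kcal/mol, from 25.5 kcal/mol to 17.3 kcal/mol.

One number per member still hides what the bonds are doing, and each transition state has to be read on its own terms. By bond order is meant the Wiberg bond order in the IAO basis, at B3LYP-D3(BJ)/def2-SVP. The group stands on C9. The bond to ask about now is C3-C9, and the question is how far it has come in each member. The two members are about the same in the mean share of their change in bond order that the two forming bonds have made and the share of its change in bond order that C3-C9 has made, all at the transition state.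

That leaves C8-O1, the bond that O1 of the aldehyde makes to the other end of the diene. How far has it come? In the optimised structures, the share of its change in bond order that C8-O1 has made at the transition state of the trifluoromethyl member, 28%, is smaller than that at the transition state of the methyl member, 37%. Within the trifluoromethyl member, which of the two new bonds has come further? At the transition state of the trifluoromethyl member, C3-C9 is further along than C8-O1.

How evenly do the bonds change in each member? The calculation has it that the synchronicity at the transition state of the trifluoromethyl member, 0.74, is smaller than that at the transition state of the methyl member, 0.87.

Where does the step end? The products are the rings `C[C@H]1CC(Br)=CCO1` and `FC(F)(F)[C@@H]1CC(Br)=CCO1`, and the calculation finds that the reaction energy in electronic energy between the separate, relaxed molecules of the two sides at ωB97M-V/def2-TZVP//B3LYP-D3(BJ)/def2-SVP in the gas phase for the methyl member, -28.6 kcal/mol, is higher than that for the trifluoromethyl member, -36.6 kcal/mol.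

A sceptic still wants a second look at the two barriers. What does it bring? In the calculation, the barrier in electronic energy above the separated molecules at B3LYP-D3(BJ)/def2-SVP in the gas phase for the trifluoromethyl member, 11.0 kcal/mol, is lower than that for the methyl member, 20.0 kcal/mol.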